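Look at this step with me: `Fc1cccc([C@@H:3]2[CH:9]=[CH:5][CH2:4][CH:11]=[CH:2]2)c1>>Fc1cccc(-[c:3]2[cH:9][cH:5][cH:4][cH:11][cH:2]2)c1.[H][H]`. Which bonds have to be made and which broken? One bond forms, H3-H4, and two break, H3-C3 and C4-H4. Where do those two hydrogens sit? H3 is on C3, the ring carbon that also carries the meta-fluorophenyl group, and H4 is on C4, a methylene carbon. Walk round the ring from C3 and you pass C9 and C5 to reach C4; go the other way and you pass C2 and C11. The ring has six members, and C3 and C4 stand opposite each other in it, with two carbons between them on either side. You are looking at a cyclohexadiene whose two double bonds, C9-C5 and C11-C2, are kept apart by C3 and C4.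

What has to happen to the rest of that ring? In the product it is a benzene ring, with no methylene carbon left. C3 keeps its aryl group and gives up H3; C4 keeps its other hydrogen and gives up H4. The four ring bonds at C3 and C4 are drawn single in `Fc1cccc([CH:3]2[CH:9]=[CH:5][CH2:4][CH:11]=[CH:2]2)c1`, and C3-C9, C3-C2, C5-C4 and C4-C11 each gain double-bond character. C9-C5 and C11-C2 go the other way: drawn as double bonds in the reactant, they end as ring bonds of the benzene ring. The fluorine-bearing ring stays as drawn from start to finish.

What comes out? H3 and H4 leave as one molecule, `[H][H]`, and the biaryl `Fc1cccc(-[c:3]2[cH:9][cH:5][cH:4][cH:11][cH:2]2)c1` stays behind. Count the changes: one bond forming, two breaking, six changing order, all in the same step. What does it cost to take H3 and H4 off this ring?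

No structure was relaxed in a solvent: each number there rests on single points at the gas-phase geometries and is set against the gas phase; energies are electronic, at B3LYP-D3(BJ)/def2-SVP, the barrier counted from the minimum at the reactant end of the path; 0.5 kcal/mol or less counts as about the same. The calculation finds a barrier of 45.2 kcal/mol in the gas phase for this step. In acetonitrile the conductor-like model lowers the barrier by 0.3 kcal/mol and SMD lowers it by 0.1 kcal/mol: both count as about the same as in the gas phase. In toluene the conductor-like model lowers the barrier by 0.2 kcal/mol and SMD raises it by 0.1 kcal/mol: both count as about the same as in the gas phase. Acetonitrile and toluene leave the barrier about where the other does, 0.1 kcal/mol apart, both in the conductor-like model. Charges are IAO charges. The named atoms are the ring carbons C2, C3, C4, C5, C9 and C11 and the hydrogens H3 and H4; at them H3-C3 and C4-H4 break, H3-H4 forms, and the ring bonds C3-C9, C3-C2, C5-C4, C4-C11, C9-C5 and C11-C2 change their order. Signs aside, the named atoms bear 0.34 e less charge at the transition state than at the reactant end of the path. In every 100 steps computed alike whose named atoms bear over 0.10 e less charge, signs aside, at the transition state, acetonitrile in the conductor-like model lowers the barrier in 31, raises it in 33 and leaves it about the same in 36: this step belongs to the 36 with about the same barrier; in SMD acetonitrile leaves this step's barrier about the same.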